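Which bonds have to change in this step, `Fc1cc(F)cc([C:9]2=[CH:6][CH2:8][C:3](=[O:7])[CH2:2]2)c1>>[O+:7]#[C-:3].Fc1cc(F)cc([C:9]([CH:6]=[CH2:8])=[CH2:2])c1`, read from left to right?

Two bonds have to break, C8-C3 and C2-C3, and no pair of atoms that is unbonded in the reactant has to be joined. The step drawn here, read from left to right, is a cheletropic loss of carbon monoxide from a cyclic ketone to a diene. The reactant is a five-membered ring ketone, `[O:7]=[C:3]1[CH2:8][CH:6]=[C:9](c2cc(F)cc(F)c2)[CH2:2]1`. Its carbonyl carbon C3 carries O7 and stands between two methylene carbons, C2 and C8. C2 is bonded to C9, C8 is bonded to C6, and the ring double bond lies between C9 and C6. C6 bears one hydrogen, and C9 bears the difluorophenyl group, whose two fluorine atoms are meta to the ring carbon bonded to C9. C3 and O7 leave as carbon monoxide, `[C-:3]#[O+:7]`, drawn with a triple bond, a positive formal charge on O7 and a negative one on C3. The four remaining carbons make the diene `[CH2:8]=[CH:6][C:9](=[CH2:2])c1cc(F)cc(F)c1`. There C6-C9 drops to a single bond, C8-C6 rises to a double bond and C9-C2 rises to a double bond. C2 and C8 are its methylene ends.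

No structure was relaxed in a solvent model: each such model acts on the gas-phase geometries as they are; the barriers told here are electronic energies, all at B3LYP-D3(BJ)/def2-SVP; a barrier is counted from the reactant at its lowest located minimum. From the gas phase to a conductor-like polarizable continuum model of acetonitrile this step's barrier goes from 54.4 kcal/mol to 56.9 kcal/mol; that makes a shift of +2.5 kcal/mol. Looking at all 453 counted steps of this class, the median of the shifts is +1.9 kcal/mol, and +1.0 kcal/mol to +2.4 kcal/mol is the span of eight in ten; this step belongs to those counted and lies above that span. For a further step that belongs to this class, the class's rule gives that step's barrier in the conductor-like model of acetonitrile as the one in the gas phase plus 1.9 kcal/mol, the margin being 0.9 kcal/mol (so far does the span reach from its median); such a margin leaves the continuum model's own error aside. Worked through for this step, 54.4 kcal/mol plus 1.9 kcal/mol equals 56.3 kcal/mol, beside 56.9 kcal/mol computed in the conductor-like model of acetonitrile, so that 0.6 kcal/mol lies between the two, inside the margin; without the 1.9 kcal/mol of the rule the gap is 2.5 kcal/mol; a step past the span's end nearer the median may still be inside the margin, which goes by the longer side.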